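Two bonds have to be made in `[CH:4]#[N+:3][O-:5].CN(C)[C:9]#[N:2]>>CN(C)[c:9]1[o:5][n:3][cH:4][n:2]1`: C4-N2 forms between the carbon end of one molecule and the nitrogen end of the other, and O5-C9 forms between the oxygen end and the cyano carbon. As drawn, no bond has to break outright; the triple bonds C4-N3 and N2-C9 each end up as double bonds. The molecule that brings C4 is a chain of three heavy atoms: C4 carries a single hydrogen, N3 in the middle carries a formal positive charge, and O5 carries a formal negative charge. The molecule that brings N2 is built on a cyano group, with a dimethylamino group joined to C9 through its nitrogen. What is new in the product is a ring of five atoms, closed through O5, N3, C4, N2 and C9 and free of formal charges, with a hydrogen on C4 and the dimethylamino group on C9.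

For this reaction's class there is a card (a summary in numbers, counted over reactions of one class), made from 33 reactions that we computed ourselves; as drawn, each is a 1,3-dipolar cycloaddition of a nitrile oxide to a nitrile; these reactions all pair a nitrile oxide with a nitrile whose cyano group stands on a saturated carbon or an aromatic ring, a cyanoformate ester, a carbamoyl cyanide, a sulfonyl cyanide, or an N,N-disubstituted cyanamide; in all they have 8 to 11 non-hydrogen atoms. A barrier counts from the separated molecules; all energies are electronic, at ωB97M-V/def2-TZVP//B3LYP-D3(BJ)/def2-SVP in the gas phase. 10.7 kcal/mol is the card's median barrier, and 8.6 kcal/mol to 14.1 kcal/mol holds eight of ten of its barriers. The card's test on itself: each member is left out in turn and given the median of the others; the mean absolute error is 1.8 kcal/mol, and 61% of the estimates lie within two kcal/mol. The other members' median gives this reaction 10.7 kcal/mol. The barrier that the calculation finds for this reaction is 14.0 kcal/mol. This barrier lies at the upper edge of the span in which eight of ten of the card's barriers lie, within 0.1 kcal/mol of that end. The estimate came out 3.3 kcal/mol too low, a miss larger than the card's mean error of 1.8 kcal/mol. At the saddle point, C4-N2: between 1.97 Å and 2.09 Å in eight of ten of the card's reactions, 2.03 Å by the card's estimate, 1.93 Å in the calculation; O5-C9: between 2.19 Å and 2.51 Å in eight of ten of the card's reactions, 2.27 Å by the card's estimate, 2.56 Å in the calculation.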